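Which bonds have to be made and broken in `CO/[C:9]([C:8](=[OH+])[CH:1]=[CH2:3])=[CH:6]\F>>CO[C:9]1=[C:8](O)[CH+:1][CH2:3][C@H:6]1F`, and how far is the barrier of this step corrected?

The step drawn here, read from left to right, is a Nazarov cyclisation.

One bond has to be made: C3-C6 forms between the two ends of the carbon chain. No bond breaks outright. C3-C1 drops to a single bond, and C9-C6 drops to a single bond. C1-C8 is drawn as a single bond on both sides of the arrow.

Now take the molecules one at a time. The reactant `[CH2:3]=[CH:1][C:8](=[OH+])/[C:9](=[CH:6]/F)OC` is an open chain of five carbons, running C3, C1, C8, C9, C6, with a double bond at each end. C3 is a terminal methylene carbon, doubly bonded to C1, which bears one hydrogen. C8 stands in the middle of the chain and carries an oxygen by a double bond; that oxygen holds one hydrogen and the formal positive charge of the molecule. C9 bears a methoxy group and is doubly bonded to C6. C6 bears one hydrogen and one fluorine atom, and the drawing places the fluorine cis to the methoxy group across the C9-C6 double bond. The two atoms that meet are C3, with its two hydrogens, and C6, with its hydrogen and fluorine.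

The product `CO[C:9]1=[C:8](O)[CH+:1][CH2:3][C@H:6]1F` is a five-membered carbon ring, closed by the new bond C3-C6. C6 is now a stereocentre, drawn with a defined configuration. A double bond joins C8 and C9 in the ring, C8 now bears a hydroxyl group, and the formal positive charge stands on C1.

Both barriers count from the reactant at its lowest located minimum, at B3LYP-D3(BJ)/def2-SVP in the gas phase, with geometries and harmonic frequencies of that level; in this class one molecule passes through the saddle point. Zero-point energy is what a molecule's vibrations keep at absolute zero; a barrier takes in its change from starting point to saddle point. A correction of -0.4 kcal/mol leads from 18.0 kcal/mol in electronic energy to 17.6 kcal/mol with zero-point energy. 133 reactions counted for the class: a median correction of -0.8 kcal/mol, four in five between -1.0 kcal/mol and -0.5 kcal/mol. For a further reaction of the class: its electronic barrier less 0.8 kcal/mol, margin 0.3 kcal/mol: enough in at least four of five counted reactions. What the median correction gives here, 17.2 kcal/mol, misses the computed 17.6 kcal/mol by 0.4 kcal/mol: outside the margin.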